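In `C/[N:3]=[N+:2](\C)[N-:9]C(=O)C(F)(F)F.C[Se][CH:1]=[CH2:8]>>C[Se][C@H:1]1[N:9](C(=O)C(F)(F)F)[N:2](C)[N:3](C)[CH2:8]1`, which bonds have to be made and which broken? You make N3-C8 and N9-C1; on the breaking side, N3-N2 drops to a single bond and C8-C1 drops to a single bond. As drawn, from left to right, this step is a 1,3-dipolar cycloaddition of an azimine to an alkene. What are the two molecules on the left? The azimine is a chain of three nitrogens, N3, N2 and N9. N3 carries a methyl group and is double-bonded to N2. N2 carries a second methyl group and the formal positive charge. N9, joined to N2 by a single bond, carries the formal negative charge and the trifluoroacetyl group, attached through its carbonyl carbon. And the alkene? You can read its two carbons straight off the drawing: C1 bears one hydrogen and the methylseleno group, attached through selenium, while C8 is a methylene end with two hydrogens. What do you find on the right? There is one molecule, a five-membered ring of three nitrogens and two carbons. Walk round it and you meet C1, N9, N2, N3 and C8, with C8 closing back onto C1. Every ring bond is single, and the formal charges of N2 and N9 are gone. C1 is now a stereocentre, with hydrogen, the methylseleno group, N9 and C8 around it, and the product is drawn with one defined configuration at that atom.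

The two levels differ in how the energy is computed, not in the structures: the geometries are those of B3LYP-D3(BJ)/def2-SVP; electronic energies in the gas phase are used throughout; a reaction energy is the difference between the separate, relaxed molecules of the two sides. This step's reaction energy is -47.0 kcal/mol at M06-2X/def2-TZVP and -49.4 kcal/mol at ωB97M-V/def2-TZVP, a shift of -2.4 kcal/mol. In this class, with 232 steps counted, the shift has its median at -2.1 kcal/mol; -2.6 kcal/mol to -1.2 kcal/mol holds eight of ten; this step is among those counted and lies inside that span. For a further step of this class, take 2.1 kcal/mol off the value at M06-2X/def2-TZVP, and the result estimates that step's reaction energy at ωB97M-V/def2-TZVP, with a margin of 0.9 kcal/mol (how far that span reaches from its median); the margin is on the shift between the two levels alone, not on how accurate either level is. For this step the rule yields -47.0 kcal/mol less 2.1 kcal/mol, that is -49.1 kcal/mol, against -49.4 kcal/mol at ωB97M-V/def2-TZVP, a gap of 0.3 kcal/mol, inside the margin.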